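`C[C:7](C)=[O+:6][O-:5].CC(C)C1([SH:3])CC1`

Two methyl groups sit on C7, and an isopropyl group sits on the ring carbon that bears S3, in the step drawn as `C[C:7](C)=[O+:6][O-:5].CC(C)C1([SH:3])CC1>>CC(C)C1([S:3][C:7](C)(C)[O:6][OH:5])CC1`. As drawn, from left to right, this step is an addition of the S-H bond of a single thiol molecule across a carbonyl oxide, computed in the gas phase. The carbonyl oxide on the left, `C[C:7](C)=[O+:6][O-:5]`, is a chain of three heavy atoms, C7, O6 and O5, with C7 doubly bonded to O6, a formal positive charge on O6 and a formal negative charge on O5. The thiol, `CC(C)C1([SH:3])CC1`, holds its hydrogen H3 on S3. Its ring is a cyclopropane ring of three carbon atoms. The right side has one molecule, `CC(C)C1([S:3][C:7](C)(C)[O:6][OH:5])CC1`, a hydroperoxide. Two bonds form: C7-S3 joins the sulfur of the thiol to the carbon of the carbonyl oxide, and O5-H3 places the hydrogen on the terminal oxygen. S3-H3 breaks. C7-O6 drops to a single bond, and the drawing of the product carries no formal charge on O6 or O5. On the product side C7 is a saturated carbon bearing S3, O6 and the two methyl groups. S3 links C7 to the ring carbon, and O5 closes the hydroperoxide group with H3, the atom that stood on sulfur in the thiol. For both reaction energies the reactant side's energy is taken off the product side's: a difference between the separate, relaxed molecules of the two sides; in this class two molecules become one; the level is B3LYP-D3(BJ)/def2-SVP in the gas phase, for geometries and harmonic frequencies too; 298.15 K, every species an ideal gas at 1 atm; the entropy term means minus the temperature times the entropy of the product side less that of the reactant side, so lost entropy shows as a plus. A correction of +18.0 kcal/mol leads from this step's reaction energy of -40.0 kcal/mol in electronic energy to -22.0 kcal/mol in free energy. By itself the entropy term is +14.1 kcal/mol: of two molecules' translation and rotation only one molecule's is left in the product; the rest of the correction, +3.9 kcal/mol, is zero-point energy and thermal enthalpy. Whatever the class, over 30,148 computed steps in which two molecules become one, the largest with 28 non-hydrogen atoms, the corrections have their median at +18.1 kcal/mol; +16.0 kcal/mol to +19.8 kcal/mol holds four in five; for a step whose class is not counted, that gives the rule by the count of molecules: electronic reaction energy plus 18.1 kcal/mol, margin 2.1 kcal/mol. That margin comes from the classes counted, most of them cycloadditions, and does not hold for every class: many steps that join two molecules add only about 15 kcal/mol. Within the class, over 92 counted steps, the correction has its median at +17.8 kcal/mol; +17.0 kcal/mol to +19.1 kcal/mol holds four of five; the step told here stands inside that range. For a further step of the class: add 17.8 kcal/mol to its electronic reaction energy to obtain the one in free energy; margin 1.3 kcal/mol, and at least four in five of the counted corrections lie that near the median; what the margin covers is the correction's spread, not the error of a reaction energy. On this step the rule by the count of molecules gives -21.9 kcal/mol against -22.0 kcal/mol computed: 0.1 kcal/mol apart, inside the count's margin of 2.1 kcal/mol. The class's rule yields -40.0 kcal/mol plus 17.8 kcal/mol, that is -22.2 kcal/mol, and leaves 0.2 kcal/mol to the computed -22.0 kcal/mol: inside the class's margin of 1.3 kcal/mol; here the rule by the count of molecules comes nearer.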